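In `C/[N:7]=[C:3](\O)[C:2](=[O:9])[NH:6]O>>C[N:7]([C:3](O)=[C:2]=[O:9])[NH:6]O`, the bond to be made is N6-N7 and the bond to be broken is N6-C2. Sorted by what happens to the bonds, this step stands with steps that start from one molecule, from a public data set, recomputed alike, in which likewise a nitrogen-nitrogen bond forms, a carbon-nitrogen bond breaks, a carbon-carbon single bond becomes a double bond and a carbon-nitrogen double bond becomes a single bond. The class takes in which changing bonds share an atom and leaves out all else in a structure; in size the members go up to 9 non-hydrogen atoms.

What is the starting molecule? It is one open chain running from N7 through C3 and C2 to N6. N7 bears a methyl group and is joined to C3 by a double bond. C3 bears a hydroxyl group. C2 is a carbonyl carbon, doubly bonded to O9 and singly bonded to C3 and N6. N6 bears one hydrogen and a hydroxyl group.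

What happens along the chain? N6 passes from C2 to N7, the atom two bonds along. C2-C3 rises to a double bond, and C3-N7 drops to a single bond. At the saddle point N6, N7, C3 and C2 form a four-membered ring, and O9 lies outside it.

What is new in the product? N7 now bears three single bonds, to the methyl carbon, to C3 and to N6. C2 bears two double bonds, one to C3 and one to O9, a ketene unit.

Electronic energies in the gas phase, barriers from the minimum at the reactant end of the path; both levels on geometries from B3LYP-D3(BJ)/def2-SVP.

This step's barrier reads 98.5 kcal/mol at B3LYP-D3(BJ)/def2-SVP and 99.5 kcal/mol at ωB97M-V/def2-TZVP, a move by +1.0 kcal/mol. In its class, 67 steps computed alike, the same change comes to +2.0 kcal/mol in the median and to between -0.9 kcal/mol and +4.8 kcal/mol in eight of ten: this step lies inside that span. A median move of +2.0 kcal/mol is less than the scatter around it: the allowance counts for more than the median; the barrier at ωB97M-V/def2-TZVP of a next step computed alike is estimated by its barrier at B3LYP-D3(BJ)/def2-SVP with the class's median added, give or take 2.9 kcal/mol: it held in eight of ten or more of these steps. If nothing is added, this step's barrier at B3LYP-D3(BJ)/def2-SVP is 1.0 kcal/mol off the one at ωB97M-V/def2-TZVP; the class's median added gives a sum of 100.5 kcal/mol, 1.0 kcal/mol away: within the allowance. This step belongs to the 67 steps counted.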